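Bonds to make in `C[CH:1]=[C:7]=O.COC(OC)[CH:5]=[O:9]>>COC(OC)[C@@H:5]1[C@H:1](C)[C:7](=O)[O:9]1`: C1-C5 and C7-O9 form; nothing breaks outright, and C1-C7 and C5-O9 each drop to a single bond. As drawn, from left to right, this step is a [2+2] cycloaddition of a ketene with a carbonyl compound to a beta-lactone.

The ketene is `C[CH:1]=[C:7]=O`. C1 carries a methyl group and one hydrogen and is double-bonded to C7. C7 has just two neighbours, C1 on one side and its oxygen on the other, each joined to it by a double bond, and it carries no hydrogen and no substituent.

The carbonyl compound is `COC([CH:5]=[O:9])OC`, an aldehyde. C5 carries one hydrogen, is double-bonded to O9, and is attached to a carbon that holds two methoxy groups and one hydrogen. That acetal carbon is no reacting atom: its two methoxy groups and its hydrogen appear unchanged on both sides of the arrow.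

Now the pairing of the atoms. The methyl-bearing carbon of the ketene, C1, links to the aldehyde carbon, C5, and the carbon in the middle of the ketene, C7, links to the aldehyde oxygen, O9. The oxygen on C7 gains no bond of its own and is still doubly bonded to its carbon in the product.

The product `COC(OC)[C@H:5]1[O:9][C:7](=O)[C@H:1]1C` has a new four-membered ring, made of three carbons and one oxygen. In it C7 bears the carbonyl oxygen, C1 bears the methyl group and a hydrogen, and C5 bears the acetal carbon and a hydrogen. C1 and C5 are both drawn as stereocentres.

Both barriers are electronic energies in the gas phase, counted from the separated molecules, on geometries from B3LYP-D3(BJ)/def2-SVP. 19.4 kcal/mol at B3LYP-D3(BJ)/def2-SVP, 22.7 kcal/mol at ωB97M-V/def2-TZVP: this step's barrier moves by +3.3 kcal/mol between the two. Eight of ten of the 357 steps of its class computed alike show a move between +3.5 kcal/mol and +6.6 kcal/mol, with a median of +4.8 kcal/mol: this step lies under the lower end of that span. In eight of ten or more of these steps the class's median, added to the barrier at B3LYP-D3(BJ)/def2-SVP, gave the barrier at ωB97M-V/def2-TZVP to within 1.8 kcal/mol: on a next step of the class computed alike allow for that much. For this step too the sum came within the allowance: 24.2 kcal/mol, 1.5 kcal/mol from its barrier at ωB97M-V/def2-TZVP.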